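How high is the barrier when this ring gives up its sulfur dioxide, and what does the transition state look like?

Begin with what the forecaster could see, and what it could not. It had the structures, the bonds that change, the level and the medium, and it had no number from the calculation. The step as drawn is `C[Si](C)(C)[C:5]1=[C:7](C)[CH2:4][S@@:3](=O)[O:9][CH2:2]1>>C[Si](C)(C)[C:5]([C:7](C)=[CH2:4])=[CH2:2].O=[S:3]=[O:9]`. As drawn, from left to right, this step is a retro-hetero-Diels-Alder loss of sulfur dioxide from a sultine to a diene.

Read the drawing with me, because everything the forecaster reasoned starts there. The ring has six atoms: S3, O9, C2, C5, C7 and C4. A double bond joins C5 and C7. C5 carries the trimethylsilyl group, C7 carries a methyl group, and S3 carries one oxygen outside the ring. Two bonds break, C4-S3 and C2-O9. On the product side, C4-C7 and C5-C2 rise to double bonds, C7-C5 drops to a single bond, and O9-S3 rises to a double bond. What leaves is sulfur dioxide. What stays is a diene with the silyl group and the methyl group on its two inner carbons.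

Now follow the forecaster toward a height for the barrier. It argued that the silyl and methyl groups would stabilise the new double bonds. It reasoned that a well conjugated diene would lower the cost of opening the ring. Sulfur dioxide was expected to be a very good leaving fragment. The weak carbon-sulfur bond should make the ring easier to give up. The forecaster judged that these effects should keep the barrier down.

The lengths came next. The forecaster reasoned that the longer and weaker carbon-sulfur bond would stretch readily. It reasoned that the shorter and stiffer carbon-oxygen bond would stretch less. The forecaster pictured both bonds clearly elongated at the transition state, with the diene unfinished and the sulfur dioxide not yet free. It concluded that the transition state should lie centrally between reactant and products.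

Now lay the calculation beside all that, one item at a time. The calculation locates a transition state with a single imaginary frequency of 335i cm-1, and along the path the bonds change in one stage.

Take the carbon-sulfur bond. The path opens with a C4-S3 distance of 1.88 Å at the reactant end of the path and arrives at a C4-S3 distance of 2.23 Å at the transition state. The forecast of 2.50 Å for C4-S3 was 0.27 Å too long.

Cross the ring to the carbon-oxygen bond. Here the path opens with a C2-O9 distance of 1.46 Å at the reactant end of the path and reaches a C2-O9 distance of 2.01 Å at the transition state. The forecast of 2.10 Å for C2-O9 was 0.09 Å too long, which counts as a hit. But the guess that the carbon-oxygen bond would stretch less than the carbon-sulfur bond does not hold: it stretches more.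

How far have the bonds come? Here by bond order is meant the Wiberg bond order in the IAO basis, by charge the IAO charge, at B3LYP-D3(BJ)/def2-SVP. For the two breaking bonds, the bond order of C2-O9 at the transition state, 0.37, is smaller than that of C4-S3, 0.44. The rest of the ring shows C4-C7 with a bond order of 1.34 at the transition state, C5-C2 with a bond order of 1.45 and C7-C5 with a bond order of 1.38. Within the departing fragment the computed structure has O9-S3 with a bond order of 1.11.

Look at the charges on that fragment as well. The ring oxygen goes from O9 with a charge of -0.58 e at the reactant end of the path to O9 with a charge of -0.70 e at the transition state. For the sulfur the pair is S3 with a charge of 1.25 e at the reactant end of the path and S3 with a charge of 1.27 e at the transition state.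

Now put the progress of the breaking bonds into figures. C4-S3 stands at 51% of its change in bond order, and C2-O9 stands at 59% of its change in bond order. The two breaking bonds have made 55% of their change in bond order on average, with a synchronicity of 0.92 at the transition state. The blind forecast that the transition state would be central holds: the transition state is central.

That leaves the energies, the part you asked about in your question. The setting, unless another is named: electronic energy, ωB97M-V/def2-TZVP//B3LYP-D3(BJ)/def2-SVP, the gas phase, with a barrier measured from the reactant at its lowest located minimum. For the step as a whole the calculation assigns a reaction energy that comes to 11.0 kcal/mol in electronic energy between the separate, relaxed molecules of the two sides at ωB97M-V/def2-TZVP//B3LYP-D3(BJ)/def2-SVP in the gas phase. For the climb to the saddle point it gives a barrier that comes to 21.4 kcal/mol in electronic energy above the reactant at its lowest located minimum at ωB97M-V/def2-TZVP//B3LYP-D3(BJ)/def2-SVP in the gas phase. The blind forecast of 24.0 kcal/mol for the barrier in electronic energy above the reactant at its lowest located minimum at ωB97M-V/def2-TZVP//B3LYP-D3(BJ)/def2-SVP in the gas phase was 2.6 kcal/mol too high.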